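In `COC(=O)[N-:9]/[N+:1](C)=[N:3]/C.COC(=O)[CH:2]=[CH2:6]>>COC(=O)[N:9]1[N:1](C)[N:3](C)[CH2:6][C@@H:2]1C(=O)OC`, a chain of three nitrogen atoms meets a carbon-carbon double bond. The central atom of the chain, N1, carries a methyl group and the formal positive charge. The terminal atom N9 carries a methoxycarbonyl group and the formal negative charge, and the other terminal atom, N3, carries a methyl group and is joined to N1 by a double bond. In the alkene, C2 bears a methyl ester group and C6 is a bare methylene end. The step drawn here, read from left to right, is a 1,3-dipolar cycloaddition of an azimine to an alkene. The two bonds that form are N3-C6 and N9-C2, so the methylene end goes to the methyl-bearing terminus, the ester-bearing carbon goes to the terminus with the methoxycarbonyl group, and a ring of five atoms closes. N3-N1 drops to a single bond, and C6-C2 drops to a single bond. C2 becomes a stereocentre in the drawn product.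

How high is the barrier to this step, and how far does that number differ from one level to another? The saddle point, of exo shape and with the carbonyl group on C2 s-cis to the C6-C2 double bond, and the minima on both sides were optimised at B3LYP-D3(BJ)/def2-SVP; every other level here is a single point on those structures. Energies are given in electronic energy at B3LYP-D3(BJ)/def2-SVP in the gas phase, unless something else is named, and a barrier is counted from the separated molecules. For this saddle point the calculation gives a barrier of 3.1 kcal/mol in electronic energy above the separated molecules at B3LYP-D3(BJ)/def2-SVP in the gas phase. A single point with the functional kept and the basis set changed yields a barrier of 3.9 kcal/mol in electronic energy above the separated molecules at B3LYP-D3(BJ)/6-31G(d)//B3LYP-D3(BJ)/def2-SVP in the gas phase. A single point with another functional and another basis set yields a barrier of 7.3 kcal/mol in electronic energy above the separated molecules at PBE0-D3(BJ)/def2-TZVP//B3LYP-D3(BJ)/def2-SVP in the gas phase.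

Now the two sides of the equation. The step comes with a reaction energy of -46.7 kcal/mol in electronic energy between the separate, relaxed molecules of the two sides at B3LYP-D3(BJ)/def2-SVP in the gas phase. The single point with the changed basis set yields a reaction energy of -45.0 kcal/mol in electronic energy between the separate, relaxed molecules of the two sides at B3LYP-D3(BJ)/6-31G(d)//B3LYP-D3(BJ)/def2-SVP in the gas phase. The remaining single point yields a reaction energy of -46.5 kcal/mol in electronic energy between the separate, relaxed molecules of the two sides at PBE0-D3(BJ)/def2-TZVP//B3LYP-D3(BJ)/def2-SVP in the gas phase.

How far does each single point stand from the level of the geometry, for the barrier? Going from B3LYP-D3(BJ)/def2-SVP to B3LYP-D3(BJ)/6-31G(d)//B3LYP-D3(BJ)/def2-SVP, in electronic energy in the gas phase, moves the barrier, counted from the separated molecules, by 0.8 kcal/mol, which counts as about the same. For the remaining single point, going from B3LYP-D3(BJ)/def2-SVP to PBE0-D3(BJ)/def2-TZVP//B3LYP-D3(BJ)/def2-SVP, in electronic energy in the gas phase, raises the barrier, counted from the separated molecules, by 4.2 kcal/mol.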